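`O=[C:1]=[C:9](F)F.COC(OC)[C:2]#[C:5]C`

Bonds to make: C9-C5 and C1-C2, in `O=[C:1]=[C:9](F)F.COC(OC)[C:2]#[C:5]C>>COC(OC)[C:2]1=[C:5](C)[C:9](F)(F)[C:1]1=O`. Nothing in the drawing breaks outright: C9-C1 drops to a single bond and C2-C5 drops to a double bond. C9 carries the two fluorines, C1 the oxygen, C5 the methyl group, and C2 the carbon with the two methoxy groups. The product has a four-membered ring. The step drawn here, read from left to right, is a [2+2] cycloaddition of a ketene with an alkyne to a cyclobutenone.

What I want straight for later: how high is the barrier of this one saddle point? Which kind of energy is meant, and counted from where? How far does the number move when the kind of energy or the zero changes?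

Convention for these notes: energies are given in electronic energy at ωB97M-V/def2-TZVP//B3LYP-D3(BJ)/def2-SVP in the gas phase and a barrier is counted from the separated molecules, unless something else is named. In the calculation, the saddle point has a barrier of 4.4 kcal/mol above the separated molecules, in electronic energy at ωB97M-V/def2-TZVP//B3LYP-D3(BJ)/def2-SVP in the gas phase.

Now the kinds of energy, one at a time. Zero-point energy comes in next, and the saddle point stands at a barrier of 4.9 kcal/mol above the separated molecules, in electronic energy with zero-point energy at ωB97M-V/def2-TZVP//B3LYP-D3(BJ)/def2-SVP in the gas phase.

The enthalpy of activation is the difference in enthalpy between the saddle point and the starting state, with vibrational and thermal terms included.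

Enthalpy brings a barrier of 4.6 kcal/mol above the separated molecules, in enthalpy at ωB97M-V/def2-TZVP//B3LYP-D3(BJ)/def2-SVP in the gas phase.

Free energy is the next kind, and here the saddle point has a barrier of 18.0 kcal/mol above the separated molecules, in free energy (harmonic, 1 atm) at ωB97M-V/def2-TZVP//B3LYP-D3(BJ)/def2-SVP in the gas phase. Seen as a shift, the barrier, counted from the separated molecules, rises by 13.6 kcal/mol when free energy (harmonic, 1 atm) takes the place of electronic energy at B3LYP-D3(BJ)/def2-SVP in the gas phase.

Then the low modes: their treatment gives a barrier of 18.5 kcal/mol above the separated molecules, in free energy (low modes after Grimme, 1 atm) at ωB97M-V/def2-TZVP//B3LYP-D3(BJ)/def2-SVP in the gas phase.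

Last, the standard state. The harmonic treatment now has a barrier of 16.1 kcal/mol above the separated molecules, in free energy (harmonic, 1 M) at ωB97M-V/def2-TZVP//B3LYP-D3(BJ)/def2-SVP in the gas phase. With the low modes treated as before, the count comes to a barrier of 16.6 kcal/mol above the separated molecules, in free energy (low modes after Grimme, 1 M) at ωB97M-V/def2-TZVP//B3LYP-D3(BJ)/def2-SVP in the gas phase.

Up to here the zero has been the separated molecules. The two partners also form a complex at the reactant end of the path, and that minimum is a starting point of its own. From that complex the climb is a barrier of 9.7 kcal/mol above the complex of the two partners, in electronic energy at ωB97M-V/def2-TZVP//B3LYP-D3(BJ)/def2-SVP in the gas phase. Enthalpy from the same zero gives a barrier of 8.6 kcal/mol above the complex of the two partners, in enthalpy at ωB97M-V/def2-TZVP//B3LYP-D3(BJ)/def2-SVP in the gas phase. Free energy from the same zero gives a barrier of 11.1 kcal/mol above the complex of the two partners, in free energy (low modes after Grimme, 1 M) at ωB97M-V/def2-TZVP//B3LYP-D3(BJ)/def2-SVP in the gas phase.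

How far apart do the two zeros lie? Counted from the complex of the two partners the barrier in electronic energy at B3LYP-D3(BJ)/def2-SVP in the gas phase is 8.1 kcal/mol higher than counted from the separated molecules. Keep basis-set superposition in mind: with a double-zeta basis, partners that sit close use each other's basis functions, so the complex and the saddle point both come out a few kcal/mol too low relative to the separated molecules.

Now where the step leads. The path has a reaction energy of -67.6 kcal/mol between the minima at the two ends of the path, in electronic energy at B3LYP-D3(BJ)/def2-SVP in the gas phase. The same path shows a reaction energy of -70.1 kcal/mol between the minima at the two ends of the path, in electronic energy at ωB97M-V/def2-TZVP//B3LYP-D3(BJ)/def2-SVP in the gas phase.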